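A: On the left of `CC(C)C[C:8]1=[CH:5][CH2:11][CH:6]=[C:9](C)[CH2:3]1>>CC(C)C[c:8]1[cH:5][cH:11][cH:6][c:9](C)[cH:3]1.[H][H]` an isobutyl group sits on C8 and a methyl group on C9, and those two carbons flank C3.

B: And the other carbon that carries a leaving hydrogen?

A: That is C11, flanked by C5 and C6, which carry only hydrogen. The ring of the left-hand molecule has six carbon atoms, with double bonds drawn between C8 and C5 and between C6 and C9.

B: What must change?

A: The C3-H3 and H11-C11 bonds break, and H11-H3 forms. The right-hand side holds `Cc1cccc(CC(C)C)c1` and `[H][H]`. The step drawn here, read from left to right, is a loss of dihydrogen from a cyclohexa-1,4-diene to an arene.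

B: What would one expect from the structures alone?

A: The forecaster reasoned that the barrier should be paid for by breaking the C3-H3 and H11-C11 bonds at once, with H11-H3 only partly formed at the saddle point, though it mistook the breaking bonds for strong ones, when they are doubly allylic and weak for C-H bonds. The forecaster judged that the two alkyl groups should leave the step behaving like the parent diene.

B: And the balance of the two sides?

A: The forecaster reasoned that the gain of the arene should be offset by trading two bonds to hydrogen for one, and it expected a reaction energy slightly on the uphill side.

B: How high is the saddle point, and on what footing?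

A: Energies are given in electronic energy at ωB97M-V/def2-TZVP//B3LYP-D3(BJ)/def2-SVP in the gas phase, unless something else is named, and a barrier is counted from the reactant at its lowest located minimum. The calculation finds a barrier of 50.3 kcal/mol in electronic energy above the reactant at its lowest located minimum at ωB97M-V/def2-TZVP//B3LYP-D3(BJ)/def2-SVP in the gas phase. The blind forecast of 44.0 kcal/mol for the barrier in electronic energy above the reactant at its lowest located minimum at ωB97M-V/def2-TZVP//B3LYP-D3(BJ)/def2-SVP in the gas phase lies 6.3 kcal/mol under the calculated value.

B: Let us go through the other kinds of energy, starting from that bare electronic one. What does zero-point energy bring in?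

A: Zero-point energy is the vibrational energy that a molecule keeps even in its lowest state. Next comes a barrier of 45.8 kcal/mol in electronic energy with zero-point energy above the reactant at its lowest located minimum at ωB97M-V/def2-TZVP//B3LYP-D3(BJ)/def2-SVP in the gas phase.

B: Enthalpy?

A: Here the saddle point stands at a barrier of 45.3 kcal/mol in enthalpy above the reactant at its lowest located minimum at ωB97M-V/def2-TZVP//B3LYP-D3(BJ)/def2-SVP in the gas phase.

B: Free energy?

A: The calculation has a barrier of 46.5 kcal/mol in free energy (harmonic, 1 atm) above the reactant at its lowest located minimum at ωB97M-V/def2-TZVP//B3LYP-D3(BJ)/def2-SVP in the gas phase.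

B: And the treatment of the low modes?

A: That choice yields a barrier of 46.3 kcal/mol in free energy (low modes after Grimme, 1 atm) above the reactant at its lowest located minimum at ωB97M-V/def2-TZVP//B3LYP-D3(BJ)/def2-SVP in the gas phase.

B: What about the standard state?

A: This choice brings a barrier of 46.5 kcal/mol in free energy (harmonic, 1 M) above the reactant at its lowest located minimum at ωB97M-V/def2-TZVP//B3LYP-D3(BJ)/def2-SVP in the gas phase. With the low modes treated as before, it brings a barrier of 46.3 kcal/mol in free energy (low modes after Grimme, 1 M) above the reactant at its lowest located minimum at ωB97M-V/def2-TZVP//B3LYP-D3(BJ)/def2-SVP in the gas phase.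

B: Where does the step lead?

A: The step ends with a 1.1 kcal/mol reaction energy in electronic energy between the minima at the two ends of the path at ωB97M-V/def2-TZVP//B3LYP-D3(BJ)/def2-SVP in the gas phase. The step also shows a -1.5 kcal/mol reaction energy in electronic energy between the minima at the two ends of the path at B3LYP-D3(BJ)/def2-SVP in the gas phase. The step further shows a 2.6 kcal/mol reaction energy in electronic energy between the separate, relaxed molecules of the two sides at ωB97M-V/def2-TZVP//B3LYP-D3(BJ)/def2-SVP in the gas phase. The blind forecast of 2.0 kcal/mol for the reaction energy in electronic energy between the separate, relaxed molecules of the two sides at ωB97M-V/def2-TZVP//B3LYP-D3(BJ)/def2-SVP in the gas phase lies 0.6 kcal/mol under the calculated value and counts as a hit.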